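Here is the step on the board, and I want you to read it before we talk about any energy: `CC[C@:9]1(c2cccc(C#N)c2)[CH2:8][C:6](=O)[O:5]1>>CC[C:9](c1cccc(C#N)c1)=[O:5].O=[C:6]=[CH2:8]`. On the left you see a four-membered ring of C9, C8, C6 and O5. What sits on these atoms? C9 carries an ethyl group and a phenyl ring with a cyano group on it, and it is bonded to both O5 and C8. C8 is a plain methylene. C6 is a carbonyl carbon, with its own oxygen outside the ring, and O5 links it to C9.

Now, which bonds change? Two bonds break, C8-C9 and O5-C6. C8-C6 rises to a double bond, and C9-O5 rises to a double bond. The ring is gone on the right, and you have two separate molecules. The step drawn here, read from left to right, is a [2+2] cycloreversion of a beta-lactone to a ketene and a carbonyl compound.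

The saddle point and the minima on both sides were optimised at B3LYP-D3(BJ)/def2-SVP, and every other level you meet today is a single point on those geometries. So you have three open questions. How high is the barrier? What is the reaction energy? By how much do these numbers differ from level to level?

The level is B3LYP-D3(BJ)/def2-SVP in the gas phase and the energies are given in electronic energy, unless something else is named; a barrier is counted from the reactant at its lowest located minimum. For this step the calculation gives a barrier of 48.6 kcal/mol in electronic energy above the reactant at its lowest located minimum at B3LYP-D3(BJ)/def2-SVP in the gas phase. The two sides are separated by a reaction energy of 26.1 kcal/mol in electronic energy between the separate, relaxed molecules of the two sides at B3LYP-D3(BJ)/def2-SVP in the gas phase.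

What happens if you remove the dispersion term? You arrive at a barrier of 49.2 kcal/mol in electronic energy above the reactant at its lowest located minimum at B3LYP/def2-SVP//B3LYP-D3(BJ)/def2-SVP in the gas phase. Alongside it stands a reaction energy of 19.8 kcal/mol in electronic energy between the separate, relaxed molecules of the two sides at B3LYP/def2-SVP//B3LYP-D3(BJ)/def2-SVP in the gas phase. At B3LYP-D3(BJ)/def2-SVP, in electronic energy, the D3(BJ) dispersion term moves the barrier, counted from the reactant at its lowest located minimum, by 0.6 kcal/mol, which counts as about the same.

Now let us swap the level and keep the geometries. The next single point yields a barrier of 54.8 kcal/mol in electronic energy above the reactant at its lowest located minimum at PBE0-D3(BJ)/def2-SVP//B3LYP-D3(BJ)/def2-SVP in the gas phase. With it you get a reaction energy of 34.2 kcal/mol in electronic energy between the separate, relaxed molecules of the two sides at PBE0-D3(BJ)/def2-SVP//B3LYP-D3(BJ)/def2-SVP in the gas phase. Set against B3LYP-D3(BJ)/def2-SVP, PBE0-D3(BJ)/def2-SVP//B3LYP-D3(BJ)/def2-SVP raises the barrier, counted from the reactant at its lowest located minimum, by 6.2 kcal/mol, both in electronic energy in the gas phase.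

And the next one? Here you find a barrier of 58.6 kcal/mol in electronic energy above the reactant at its lowest located minimum at ωB97X-D/def2-SVP//B3LYP-D3(BJ)/def2-SVP in the gas phase. The products then stand at a reaction energy of 31.8 kcal/mol in electronic energy between the separate, relaxed molecules of the two sides at ωB97X-D/def2-SVP//B3LYP-D3(BJ)/def2-SVP in the gas phase. Set against B3LYP-D3(BJ)/def2-SVP, ωB97X-D/def2-SVP//B3LYP-D3(BJ)/def2-SVP raises the barrier, counted from the reactant at its lowest located minimum, by 10.0 kcal/mol, both in electronic energy in the gas phase.

The last single point changes the basis set as well. It brings a barrier of 53.8 kcal/mol in electronic energy above the reactant at its lowest located minimum at M06-2X/def2-TZVP//B3LYP-D3(BJ)/def2-SVP in the gas phase. Beside that you have a reaction energy of 25.5 kcal/mol in electronic energy between the separate, relaxed molecules of the two sides at M06-2X/def2-TZVP//B3LYP-D3(BJ)/def2-SVP in the gas phase. Set against B3LYP-D3(BJ)/def2-SVP, M06-2X/def2-TZVP//B3LYP-D3(BJ)/def2-SVP raises the barrier, counted from the reactant at its lowest located minimum, by 5.2 kcal/mol, both in electronic energy in the gas phase.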